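The 2-fluorophenyl member is `O=[C:7]1[CH2:2][C@:1](c2ccccc2)(c2ccccc2F)[O:8]1>>O=[C:7]=[O:8].Fc1ccccc1[C:1](c1ccccc1)=[CH2:2]`, and the propyl member is `CCC[C@:1]1(c2ccccc2)[CH2:2][C:7](=O)[O:8]1>>CCC[C:1](c1ccccc1)=[CH2:2].O=[C:7]=[O:8]`. The pair shown is made of two reactions of a single class: from left to right as drawn, a loss of carbon dioxide from a beta-lactone ([2+2] cycloreversion to an alkene) each time.

Both the 2-fluorophenyl member and the propyl member have a single molecule on the left-hand side, built on the same four-membered lactone ring, and two molecules on the right-hand side, carbon dioxide and an alkene. In that ring, C1 is bonded to the ring oxygen O8 and to the methylene carbon C2. C2 is bonded to the carbonyl carbon C7, and C7 is bonded to O8. C1 also carries a phenyl group and one other group.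

Reading from left to right, C2-C7 breaks and C1-O8 breaks. C2-C1 rises to a double bond: this is the alkene, with C2 as its methylene end. O8-C7 rises to a double bond, and C7, with its carbonyl oxygen, is then the carbon of carbon dioxide.

The one group that is changed is the other group on C1: a 2-fluorophenyl ring in one member, a propyl chain in the other. It sits directly on C1, an atom whose bonds change, on both sides: on the left on the ring carbon that holds O8, on the right on the alkene carbon. The fluorine of the 2-fluorophenyl member stands on the carbon next to the one bonded to C1. The propyl chain is bonded to C1 through one of its end carbons. The carbon dioxide carries neither group.

The four numbers rest on the structures optimised at B3LYP-D3(BJ)/def2-SVP, on which the harmonic frequencies are computed at the same level; a reaction energy is, for both members, the difference between the separate, relaxed molecules of the two sides, left-hand side subtracted from right-hand side; what is compared throughout is the reaction energy at B3LYP-D3(BJ)/def2-SVP in the gas phase; which member has the lower, that is the more negative, reaction energy is said only for differences above 1.0 kcal/mol; in the free energies the temperature is 298.15 K and each molecule is an ideal gas at 1 atm; where one molecule becomes two, vibration is traded for the free motion of a further molecule, and the entropy so gained puts the reaction energy in free energy below the electronic one. The 2-fluorophenyl member's reaction energy in electronic energy amounts to -9.8 kcal/mol, the propyl member's to -7.6 kcal/mol; the two differ by 2.2 kcal/mol, with the 2-fluorophenyl member the lower. In free energy, -23.2 kcal/mol is computed as the reaction energy of the 2-fluorophenyl member, -20.9 kcal/mol as that of the propyl member; the difference comes to 2.3 kcal/mol, and the lower value belongs to the 2-fluorophenyl member. The difference, the propyl member's reaction energy less the 2-fluorophenyl member's, is itself a reaction energy: that of a formal exchange, the propyl member's reaction run forwards and the 2-fluorophenyl member's run backwards. Between electronic energy and free energy the shifts in reaction energy are -13.4 kcal/mol for the 2-fluorophenyl member, -13.3 kcal/mol for the propyl member; with its sign, the difference is +2.2 kcal/mol before and +2.3 kcal/mol after the change, 0.1 kcal/mol apart. From 106 reactions of this class 196 pairs were formed and counted: signs aside, the median is 13.7 kcal/mol for a reaction energy's shift and 0.4 kcal/mol for a difference's change, and 0.7 kcal/mol bounds the change in eight pairs out of ten; ranking is possible in electronic energy for 140 pairs: in free energy the ranking comes out the same in 133, opposite in none, too close to call in 7; that count includes this pair. For a pair of the class that was not counted, no correction is applied: the difference in electronic energy is taken over in free energy, and eight times out of ten that misses by 0.7 kcal/mol or less; the ranking is kept in 133 of 140 ranked pairs; the 0.4 kcal/mol of a difference compares with 13.7 kcal/mol for a reaction energy on its own: at least double; what is measured is the change of the kind of energy, not the error of the harmonic treatment. This pair: a change of 0.1 kcal/mol in the difference, within the 0.7 kcal/mol that covers eight pairs in ten; the 2-fluorophenyl member stays the lower member, in electronic energy and in free energy.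

How often such an estimate holds was counted on some computed cases of the class; for further cases it may hold less often.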